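`C[C:7](=O)[O:4]/[C:9](C)=[N:8]/c1ccoc1>>C[C:7](=O)[N:8](c1ccoc1)[C:9](C)=[O:4]`

`COC/[N:8]=[C:9](\C)[O:4][C:7](C)=O>>COC[N:8]([C:9](C)=[O:4])[C:7](C)=O`

Each of the two reactions drawn here, read from left to right, is a Mumm rearrangement.

The single change between the two structures is the group on N8: the 3-furyl member carries a 3-furyl ring there, the methoxymethyl member a methoxymethyl chain. Everything else in the drawings is shared. Each reactant has a carbon, C9, that bears a methyl group, a double bond to N8 and a single bond to O4. O4 is also bonded to C7, the carbonyl carbon of an acetyl group. In both reactions the N8-C7 bond forms and the O4-C7 bond breaks, so the acetyl group on C7 ends up on nitrogen. C9-O4 rises to a double bond, and C9-N8 drops to a single bond. The changed group sits directly on N8, an atom that gains a bond in the reaction. The 3-furyl group is a five-membered ring of four carbons and one oxygen. It is joined through a carbon with no bond to the ring oxygen. The methoxymethyl group is a methylene carbon bonded to an ether oxygen, and that oxygen carries a methyl group. Each product is an imide: N8 bears two acetyl groups, one built on C7 and one on C9, plus the varied group.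

For either member a barrier is the height above the reactant at its lowest located minimum; every barrier below is an electronic energy in the gas phase; each structure is the one optimised at B3LYP-D3(BJ)/def2-SVP, whatever the level of its energy; two barriers that lie 1.0 kcal/mol or less apart count as too close to call.

At B3LYP/def2-SVP the calculation gives 18.4 kcal/mol for the 3-furyl member and 16.7 kcal/mol for the methoxymethyl member: the two lie 1.7 kcal/mol apart, and the methoxymethyl member has the lower barrier.

At B3LYP-D3(BJ)/def2-SVP the barrier is 17.3 kcal/mol for the 3-furyl member and 16.4 kcal/mol for the methoxymethyl member, a gap of 0.9 kcal/mol: too close to call.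

The change from B3LYP/def2-SVP to B3LYP-D3(BJ)/def2-SVP moves the 3-furyl member's barrier by -1.1 kcal/mol and the methoxymethyl member's by -0.3 kcal/mol; the methoxymethyl member's barrier less the 3-furyl member's makes a gap of -1.7 kcal/mol before the change and of -0.9 kcal/mol after, a move of 0.8 kcal/mol.

Among 136 counted pairs that 109 reactions of the class form, by size, the median move is 1.3 kcal/mol for a barrier and 0.6 kcal/mol for a gap, and eight gaps of ten move by 1.4 kcal/mol or less; where the gap is called at B3LYP/def2-SVP, in 92 pairs, the order holds at B3LYP-D3(BJ)/def2-SVP in 67, turns in none and is too close to call in 25; this pair is one of those counted.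

With a further pair of the class in view, the estimate of the gap at B3LYP-D3(BJ)/def2-SVP is the gap at B3LYP/def2-SVP, to within 1.4 kcal/mol in eight cases of ten; against a gap's 0.6 kcal/mol, a barrier's own median move is 1.3 kcal/mol: twice as much or more; these numbers are on the change of level alone, not on how true either level is.

Here the gap moves by 0.8 kcal/mol, which is within the allowance of 1.4 kcal/mol; the order of the two is called at B3LYP/def2-SVP and too close to call at B3LYP-D3(BJ)/def2-SVP.

How often such an estimate holds was counted on some computed cases of the class; for further cases it may hold less often.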